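The reaction under discussion is drawn as `CC[C:7](C)=[N+:3]=[N-:2].N#CC[CH:4]=[CH2:5]>>CC[C@@:7]1(C)[N:3]=[N:2][C@H:4](CC#N)[CH2:5]1`, and the groups on its reacting atoms can be read directly from that line. In the diazo partner, C7 carries one ethyl group, one methyl group and no hydrogen. It is doubly bonded to N3, which bears the formal positive charge, and N3 is doubly bonded in turn to the terminal N2, which bears the formal negative charge. In the alkene partner, the double bond joins C4 and C5. C5 is a methylene end, with two hydrogens and no other group. C4 carries one hydrogen and a cyanomethyl group. A methylene group thus stands between the cyano group and C4, and the cyano group itself takes no part in the bond changes.

The diazo partner brings the three atoms C7, N3 and N2 to the reaction, and the alkene brings the two atoms C4 and C5. In the product the ends of the three-atom chain are tied to the two alkene carbons: C7 is bonded to C5 and N2 to C4, which closes a ring running through C7, N3, N2, C4, C5 and back to C7. The drawing fixes this pairing: the carbon C7 goes to the methylene end C5, and the terminal nitrogen N2 goes to the substituted carbon C4. C7 ends up bearing the ethyl group, the methyl group, N3 and C5, and C4 ends up bearing hydrogen, the cyanomethyl group, N2 and C5, so both are stereocentres in the product as drawn. N3 and N2 are joined by a double bond in the product, and no formal charge remains anywhere in it. At the saddle point the reacting atoms form a ring of five atoms. How high is the barrier to reaching it, and how far does that barrier differ from one setting to another?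

No structure was relaxed in a solvent: each number there rests on single points at the gas-phase geometries and is set against the gas phase; energies are electronic, at B3LYP-D3(BJ)/def2-SVP, the barrier counted from the complex of the two partners; 0.5 kcal/mol or less counts as about the same. For this step the calculation finds a barrier of 12.3 kcal/mol in the gas phase. In the conductor-like model acetonitrile raises the barrier by 0.1 kcal/mol and toluene raises it by 0.1 kcal/mol: both count as about the same as in the gas phase. In SMD acetonitrile raises the barrier by 0.1 kcal/mol and toluene raises it by 0.2 kcal/mol: both count as about the same as in the gas phase. The conductor-like model and SMD lie within 0.5 kcal/mol of each other in the barrier, for each solvent. Charges are IAO charges. The labelled atoms are C7, N3 and N2 of the diazo unit and C4 and C5 of the alkene: C7-C5 and N2-C4 form, C7-N3 and C5-C4 each drop to a single bond, and N3-N2 is drawn double on both sides of the reaction. At the transition state the labelled atoms bear 0.12 e less charge, signs aside, than at the reactant end of the path. Of every 100 steps computed alike whose labelled atoms bear over 0.10 e less charge, signs aside, at the transition state, acetonitrile in the conductor-like model lowers the barrier in 31, leaves it about the same in 36 and raises it in 33: this step is one of the 36 with about the same barrier; in SMD acetonitrile leaves this step's barrier about the same.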